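Start with what sits around the reacting atoms, and read it off the reaction as drawn: `C[C:9](=[O:6])/[CH:3]=[C:5](/c1c(F)c(F)c(F)c(F)c1F)[CH3:7]>>C/[C:9]([OH:6])=[CH:3]/[C:5](c1c(F)c(F)c(F)c(F)c1F)=[CH2:7]`. The step drawn here, read from left to right, is a [1,5] sigmatropic shift of hydrogen from a methyl group, cis to the carbonyl group, to the oxygen of an enone or enal, giving a dienol. What do you find on the carbon that carries the oxygen? C9 bears an unlabelled methyl group, a double bond to O6 and a single bond to C3. Now walk along the chain. C3 carries one hydrogen and a double bond to C5. And C5, what does it hold? It bears a pentafluorophenyl ring, six carbons with five fluorines, and the methyl carbon C7. Among the three hydrogens on C7 stands H7, the one that shifts. The reactant is therefore an enone: the carbonyl group C9-O6 is joined through C3 to the alkene carbon C5, which carries the aryl ring and the methyl group. Which bonds change? The H7-C7 bond breaks and the H7-O6 bond forms. Along the chain between these atoms, the drawing moves every double bond by one position: C7-C5 rises to a double bond, C5-C3 drops to a single bond, C3-C9 rises to a double bond, and C9-O6 drops to a single bond. What is new in the product? O6 now bears the former H7 as a hydroxyl group on C9, and C7 has become a methylene end on C5.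
Barriers from the reactant at its lowest located minimum, in electronic energy, in the gas phase, on geometries optimised at B3LYP-D3(BJ)/def2-SVP. +1.3 kcal/mol: by so much this step's barrier moves from B3LYP-D3(BJ)/def2-SVP, 27.2 kcal/mol, to B3LYP-D3(BJ)/def2-TZVP, 28.5 kcal/mol. In its class, 225 steps computed alike, the same change comes to +1.1 kcal/mol in the median and to between +0.7 kcal/mol and +1.7 kcal/mol in eight of ten: this step lies inside that span. Take the barrier at B3LYP-D3(BJ)/def2-SVP of a next step computed alike and add the median of its class; the barrier at B3LYP-D3(BJ)/def2-TZVP should lie within 0.6 kcal/mol of that: eight of ten or more of the counted steps lay inside. Left as it stands, this step's 27.2 kcal/mol at B3LYP-D3(BJ)/def2-SVP lies 1.3 kcal/mol from its barrier at B3LYP-D3(BJ)/def2-TZVP; the median puts the sum at 28.3 kcal/mol, a distance of 0.2 kcal/mol: within the allowance. This step is itself among the 225 steps counted.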